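Which bonds change between the labelled atoms in `c1cc([C:3]([CH:4]=[C:9]=[O:2])=[O:7])ccn1.C[C:8]#[C:1]C>>C[c:8]1[o:7][c:3](-c2ccncc2)[cH:4][c:9](=[O:2])[c:1]1C`, and how high is the barrier of this step?

Two molecules stand on the left. One carries a pyridine ring, attached through the ring carbon opposite the nitrogen to C3. C3 bears O7 as a carbonyl oxygen and is also bonded to C4, a carbon with one hydrogen. C4 is double-bonded to C9, the central carbon of the ketene unit, and C9 is double-bonded in turn to O2. In the other molecule, C8 and C1 are joined by a triple bond, and each of them carries one methyl group.

As drawn, from left to right, this step is a [4+2] cycloaddition of an alpha-oxoketene with an alkyne to a 4H-pyran-4-one.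

The reacting chain of the ketene partner runs through four atoms, O7, C3, C4 and C9, with O7 and C9 at its ends. The alkyne offers its two carbons, C8 and C1, which carry the same group. Two bonds form: O7-C8 joins the carbonyl oxygen to one alkyne carbon, and C9-C1 joins the ketene carbon to the other. Within the chain, O7-C3 drops to a single bond, C3-C4 rises to a double bond, and C4-C9 drops to a single bond. C8-C1 goes from a triple to a double bond. Every atom of both reactants appears in the product, and nothing is lost.

The product has a new ring of six atoms, closed by the two new bonds, with O7 as its one ring oxygen. C3 now bears O7 and the pyridine ring, C4 its hydrogen, C9 the oxygen O2 outside the ring, and C8 and C1 a methyl group each.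

In this class two molecules meet at the saddle point; level, geometries and harmonic frequencies: B3LYP-D3(BJ)/def2-SVP, gas phase; both barriers count from the separated molecules. Zero-point energy is what a molecule's vibrations keep at absolute zero; a barrier takes in its change from starting point to saddle point. 12.6 kcal/mol in electronic energy, 13.9 kcal/mol with zero-point energy: a correction of +1.3 kcal/mol. Four in five of 239 counted reactions of the class show a correction from +0.7 kcal/mol to +1.3 kcal/mol, median +1.0 kcal/mol. Among these reactions a correction of +1.0 kcal/mol brought the electronic barrier to the one with zero-point energy, within a margin of 0.3 kcal/mol, in at least four cases in five. 12.6 kcal/mol plus 1.0 kcal/mol makes 13.6 kcal/mol; computed: 13.9 kcal/mol; the gap, 0.3 kcal/mol, lies inside the margin. With the geometries unchanged, a better level, ωB97M-V/def2-TZVP, gives this step an electronic barrier of 20.2 kcal/mol.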